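At the reactant end of the path stand two separate molecules. The one is `CC(C)(C)OC(=O)[CH:4]=[N+:1]=[N-:2]`, in which C4 bears a hydrogen and the tert-butyl ester group and is joined to N1, which in turn is joined to the terminal N2; as drawn, N1 carries a formal positive charge and N2 a formal negative one. The other is `Cl[C:3]#[CH:5]`, a two-carbon alkyne with chlorine on C3 and hydrogen on C5. The product is `CC(C)(C)OC(=O)[C@H:4]1[N:1]=[N:2][C:3](Cl)=[CH:5]1`, a ring of five atoms that contains C4, N1, N2, C3 and C5.

Reading the two sides against each other shows what has to happen. C4-C5 forms and N2-C3 forms, and these two new bonds close the ring. C4-N1 drops to a single bond, and the triple bond C5-C3 is drawn as a double bond in the product. The chlorine stays on C3 and the ester group stays on C4. At the transition state the reacting atoms form a ring of five atoms, with the ester carbonyl group s-trans to the C4-N1 double bond.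

Three questions are open for this case. How high is the barrier? Where on the path does the transition state lie? And how do the two new bonds stand at each end of the stretch in which the bonds change?

Two conventions come in ahead of the numbers. For the energies, unless something else is named, an energy here is an electronic energy at B3LYP-D3(BJ)/def2-SVP in the gas phase, and a barrier is counted from the complex of the two partners. For the bonds, bond orders are Wiberg bond orders in the IAO basis.

The place to look near the start of the stretch is the pair of contacts between the two molecules, from C4 to C5 and from N2 to C3. In the calculation, at 3% of the stretch of the path in which the bonds change the electronic energy at B3LYP-D3(BJ)/def2-SVP in the gas phase is 13.0 kcal/mol above the complex of the two partners, with C4-C5 at 2.54 Å (bond order 0.07), N2-C3 at 2.60 Å (0.06).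

The next thing to ask about is the top of the profile. The computed path has a barrier of 21.2 kcal/mol in electronic energy above the complex of the two partners at B3LYP-D3(BJ)/def2-SVP in the gas phase. A single-point evaluation on the same geometries yields a barrier of 22.6 kcal/mol in electronic energy above the complex of the two partners at ωB97M-V/def2-TZVP//B3LYP-D3(BJ)/def2-SVP in the gas phase. As to its position, the transition state comes at 30% of the stretch of the path in which the bonds change, and judged by how far the bond changes have come, the transition state is early. On the course of the bond changes, along the path the bonds change in one stage. For the two new bonds taken singly, C4-C5 reaches half of its change at 44% of the stretch of the path in which the bonds change, and N2-C3 reaches half of its change at 53% of that stretch.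

What remains is the product end, where the same two contacts are to be read again, now as members of the closed ring. There, at 97% of the stretch of the path in which the bonds change the electronic energy at B3LYP-D3(BJ)/def2-SVP in the gas phase is 36.5 kcal/mol below the complex of the two partners, with C4-C5 at 1.54 Å (bond order 0.98), N2-C3 at 1.57 Å (0.97).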